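`CO[c:7]1[cH:2][cH:9]o[cH:5]1.C[CH:6]=[O:3]>>CO[C:7]1=[CH:2][C@H:9]2O[C@@H:5]1[O:3][C@H:6]2C`

`CO[c:7]1[cH:2][cH:9]o[cH:5]1.FC(F)(F)[CH:6]=[O:3]>>CO[C:7]1=[CH:2][C@H:9]2O[C@@H:5]1[O:3][C@H:6]2C(F)(F)F`

As drawn, from left to right, either reaction is a hetero-Diels-Alder reaction of a diene with a heterodienophile.

The diene is the same in the methyl member and the trifluoromethyl member: a furan that carries a methoxy group on C7. Its ring runs from the oxygen to C5, then C7, C2 and C9 and back to the oxygen, so C5 and C9 are the two ring carbons bonded to oxygen, and each of them bears a hydrogen. The heterodienophile in both is an aldehyde, with C6-O3 as its double bond and one hydrogen on C6. In the methyl member it is acetaldehyde, in the trifluoromethyl member trifluoroacetaldehyde. Two bonds form in both reactions: C9-C6 and C5-O3. C6-O3 drops to a single bond, and so do C9-C2 and C7-C5, while C2-C7 rises to a double bond. The one group that is changed sits on C6, an atom that gains a bond: a methyl group in the methyl member, a trifluoromethyl group in the trifluoromethyl member. Each product is a bridged bicycle: a six-membered ring of C9, C2, C7, C5, O3 and C6, spanned between C9 and C5 by the former furan oxygen. The methoxy group remains on C7, now at one end of the double bond.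

The energies in both media rest on the geometries optimised in the gas phase; the zero of both barriers is the separated molecules; a gap is called only where it is larger than 1.0 kcal/mol; the kind of energy and the level stay the same throughout: electronic energy, at B3LYP-D3(BJ)/def2-SVP.

The methyl member's barrier stands at 24.2 kcal/mol and the trifluoromethyl member's at 9.7 kcal/mol in the gas phase; between the two lies a gap of 14.5 kcal/mol, the trifluoromethyl member being the lower.

In a conductor-like polarizable continuum model of toluene the barrier is 24.5 kcal/mol for the methyl member and 9.4 kcal/mol for the trifluoromethyl member; the trifluoromethyl member's is the lower by 15.1 kcal/mol.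

From the gas phase to the conductor-like model of toluene the methyl member's barrier moves by +0.3 kcal/mol and the trifluoromethyl member's by -0.3 kcal/mol; the gap, the trifluoromethyl member's barrier less the methyl member's, goes from -14.5 kcal/mol to -15.1 kcal/mol: a move of 0.6 kcal/mol.

With 507 pairs of 515 reactions of this class counted, the same change of medium moves a barrier by 0.5 kcal/mol in the median and a pair's gap by 0.3 kcal/mol, sizes without sign; eight of ten gaps move by 0.7 kcal/mol or less; where the gap is called in the gas phase, in 355 pairs, the order holds in the conductor-like model of toluene in 337, turns in none and is too close to call in 18; this pair is among those counted.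

When a further pair of the class is taken up, take the gap in the gas phase as the estimate of the gap in the conductor-like model of toluene, usually to within 0.7 kcal/mol; a barrier by itself moves by 0.5 kcal/mol in the median, more than a gap (0.3 kcal/mol) but less than twice as far; these numbers are on the change of medium alone, not on how true the continuum model is.

For this pair the gap's move is 0.6 kcal/mol: within the 0.7 kcal/mol that covers eight cases of ten; the trifluoromethyl member has the lower barrier in the gas phase and in the conductor-like model of toluene alike: the order holds.

How often such an estimate holds was counted on some computed cases of the class; for further cases it may hold less often.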